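Study notes on this step, written so I can rebuild it later from the drawings alone. At the reactant end there are two separate molecules and no new bond yet. On the left stands `[CH:3]#[N+:2][NH-:1]`, on the right `FC(F)(F)[C:4]#[N:7]`; written as one line, the step is `[CH:3]#[N+:2][NH-:1].FC(F)(F)[C:4]#[N:7]>>FC(F)(F)[c:4]1[nH:1][n:2][cH:3][n:7]1`. As drawn, from left to right, this step is a 1,3-dipolar cycloaddition of a nitrile imine to a nitrile.

Reading the left-hand molecule along its chain: C3 carries one hydrogen and is joined by a triple bond to N2, N2 carries the formal positive charge, and N2 is joined to N1, which carries one hydrogen and the formal negative charge. In the right-hand molecule, C4 holds the trifluoromethyl group and is joined by a triple bond to N7, which carries no hydrogen.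

Matching the labels across the arrow, two bonds form: C3-N7 and N1-C4. That ties both ends of the three-atom chain to the two atoms of the cyano group, so a ring of five atoms closes: N1, N2, C3, N7, C4. In the ring as drawn, N1 and C3 each keep their hydrogen, and C4 keeps the trifluoromethyl group. The formal charges on N1 and N2 are gone from the drawing on the right. The drawings give the bonds; the path has to give the heights and the distances.

Conventions for these notes: barriers are counted from the complex of the two partners; unless something else is named they are given in electronic energy, in the gas phase, at B3LYP-D3(BJ)/def2-SVP. The bond orders are of Wiberg's kind, in the IAO basis.

The atoms to watch are C3 with N7, and N1 with C4: at 1% of the stretch of the path in which the bonds change the electronic energy at B3LYP-D3(BJ)/def2-SVP in the gas phase is 3.8 kcal/mol above the complex of the two partners, with C3-N7 at 2.62 Å (bond order 0.06), N1-C4 at 2.43 Å (0.09).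

Where does the transition state lie? The transition state lies at 29% of the stretch of the path in which the bonds change.

How high is that transition state? The climb comes out as a barrier of 7.2 kcal/mol in electronic energy above the complex of the two partners at B3LYP-D3(BJ)/def2-SVP in the gas phase. Beside it stands a barrier of 8.3 kcal/mol in electronic energy above the complex of the two partners at ωB97M-V/def2-TZVP//B3LYP-D3(BJ)/def2-SVP in the gas phase.

How far have the bond changes come at that transition state? Judged by how far the bond changes have come at the transition state, 18% on average (under 40% early, over 60% late), the transition state is early; the per cent of the stretch says where it lies on the way, which is another measure. The path runs in one stage.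

Back to C3-N7 and N1-C4: at 100% of the stretch of the path in which the bonds change the electronic energy at B3LYP-D3(BJ)/def2-SVP in the gas phase is 74.1 kcal/mol below the complex of the two partners, with C3-N7 at 1.43 Å (bond order 1.25), N1-C4 at 1.39 Å (1.22).

Worth noting: the point at 100% of that stretch is not the path's end: its energy stands 10.1 kcal/mol above the minimum at the product end of the path. The calculation gives a -84.2 kcal/mol reaction energy in electronic energy between the minima at the two ends of the path at B3LYP-D3(BJ)/def2-SVP in the gas phase.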